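What is actually there at the reactant end of the path, with every bond still as drawn? The reaction is `CO[C@:7]1(c2ccncc2)[CH:2]=[CH:8][C:1]1=O>>CO/[C:7](c1ccncc1)=[CH:2]\[CH:8]=[C:1]=O`. On the left stands a four-membered ring with one carbonyl group. Around that ring run C1, C8, C2 and C7. C1 carries the carbonyl oxygen, C8 and C2 are joined by the double bond and each holds one hydrogen, and C7 has four single bonds, to C1, to C2, to the oxygen of a methoxy group and to a pyridine ring. On the right the ring of four is gone: an open chain runs from C7 through C2 and C8 to C1, which keeps its oxygen. The methoxy group and the pyridine ring stay on C7 on both sides. As drawn, from left to right, this step is an electrocyclic ring opening of a cyclobutenone to a vinylketene.

What has to change to get from one drawing to the other? Going through the two sides atom by atom, C1-C7 breaks. C2-C7 rises to a double bond. C1-C8 rises to a double bond. C8-C2 drops to a single bond. Drawn this way, one bond breaks and no new pair of atoms becomes bonded.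

A careful reader now has four things to ask, and a drawing answers none of them. How high is the barrier? Does the path run in one stage or in more? Where along the path does the transition state lie? And how does the right-hand side stand in energy against the left?

Each answer has to come from the calculation, and a number needs its terms named. One convention comes now: barriers are counted from the minimum at the reactant end of the path; unless something else is named they are given in electronic energy, in the gas phase, at B3LYP-D3(BJ)/def2-SVP. A second goes with it: charges are IAO charges and bond orders are Wiberg bond orders in the IAO basis.

The bond to watch is C1-C7, the one bond that breaks. What length and bond order does it have at a point close to the reactant end? At 1% of the stretch of the path in which the bonds change the electronic energy at B3LYP-D3(BJ)/def2-SVP in the gas phase is 6.2 kcal/mol above the minimum at the reactant end of the path, with C1-C7 at 1.69 Å (bond order 0.80).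

Next, where along the stretch does this bond pass the midpoint of its own change? C1-C7 reaches half of its change at 58% of the stretch of the path in which the bonds change.

A height near the reactant end is one number, and the top of the climb is another thing to be known. How much energy does that top ask for? The climb comes out as a barrier of 26.0 kcal/mol in electronic energy above the minimum at the reactant end of the path at B3LYP-D3(BJ)/def2-SVP in the gas phase. Beside it stands a barrier of 32.4 kcal/mol in electronic energy above the minimum at the reactant end of the path at ωB97M-V/def2-TZVP//B3LYP-D3(BJ)/def2-SVP in the gas phase.

Is there a stop on the way up, an intermediate that divides the path? The path runs in one stage. Where, then, does the top lie? The transition state comes at 65% of the stretch of the path in which the bonds change. Judged by how far the bond changes have come, the transition state is late.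

What is there to look at in the molecule at that top? Look once more at the bond that breaks, and set its length and bond order beside those of the point close to the reactant end. At 65% of the stretch of the path in which the bonds change the electronic energy at B3LYP-D3(BJ)/def2-SVP in the gas phase is 26.0 kcal/mol above the minimum at the reactant end of the path, with C1-C7 at 2.15 Å (bond order 0.37). At 65% of that stretch the path is not yet at its end: the energy there lies 40.7 kcal/mol above the minimum at the product end of the path. The calculation puts the step at a -14.7 kcal/mol reaction energy in electronic energy between the minima at the two ends of the path at B3LYP-D3(BJ)/def2-SVP in the gas phase.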